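`[CH2:8]=[N+:5]=[N-:6].C[C:3]([N+](=O)[O-])=[CH2:7]>>C[C:3]1([N+](=O)[O-])[CH2:8][N:5]=[N:6][CH2:7]1`

`[CH2:8]=[N+:5]=[N-:6].C[Si](C)(C)[C:3](C)=[CH2:7]>>C[Si](C)(C)[C:3]1(C)[CH2:8][N:5]=[N:6][CH2:7]1`

One class holds both reactions shown: taken from left to right as drawn, either one is a 1,3-dipolar cycloaddition of a diazo compound to an alkene.

Each reaction starts from the same diazo compound, a chain of C8, N5 and N6, with a positive charge drawn on N5 and a negative one on N6. Its partner on the left-hand side is an alkene with a double bond between the methylene end C7 and C3, and C3 also carries a methyl group. The right-hand side of each reaction is a single molecule, a ring of five atoms closed through C3, C8, N5, N6 and C7. Two bonds are new there. C8-C3 forms, joining the carbon of the diazo compound to the substituted alkene carbon. N6-C7 forms, joining the end nitrogen to the methylene end. C8-N5 drops to a single bond, and C3-C7 drops to a single bond. The two charges drawn on N5 and N6 are gone. The one group changed is the other substituent on C3: the nitro member has a nitro group there, the trimethylsilyl member a trimethylsilyl group. On the left-hand side that group stands directly on C3, an alkene carbon whose bonds change. On the right-hand side it stands on the same atom, now a ring carbon bonded to C8 and C7.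

Neither kind of energy has structures of its own: structures and harmonic frequencies are those of B3LYP-D3(BJ)/def2-SVP; lower means further towards the negative; at 1.0 kcal/mol or less apart, two reaction energies are too close to call; a reaction energy is, for both members, the difference between the separate, relaxed molecules of the two sides, left-hand side subtracted from right-hand side; only the kind of energy changes; level and medium stay B3LYP-D3(BJ)/def2-SVP and the gas phase; each free energy is that of ideal gases at 1 atm and 298.15 K; two molecules end as one in both reactions: translation and rotation are given up for vibration, a loss of entropy that the free energy counts and the electronic energy does not. In electronic energy the nitro member shows a reaction energy of -33.1 kcal/mol, the trimethylsilyl member one of -32.1 kcal/mol: too close to call, the difference being 1.0 kcal/mol. The reaction energies in free energy are -15.2 kcal/mol (the nitro member) and -14.0 kcal/mol (the trimethylsilyl member), so that the nitro member lies 1.2 kcal/mol lower. The difference, the trimethylsilyl member's reaction energy less the nitro member's, is itself a reaction energy: that of a formal exchange, the trimethylsilyl member's reaction run forwards and the nitro member's run backwards. The nitro member's reaction energy shifts by +17.9 kcal/mol between electronic energy and free energy; the trimethylsilyl member's shifts by +18.1 kcal/mol; the difference between the two changes by 0.2 kcal/mol, from +1.0 kcal/mol to +1.2 kcal/mol. In this class, where 132 pairs of 150 reactions are counted, the median sizes are 17.9 kcal/mol for the shift of a reaction energy and 0.4 kcal/mol for the change of a difference; in eight pairs out of ten the change stays at 0.8 kcal/mol or less; a lower member is named in electronic energy in 92 pairs; in free energy that member stays lower in 81, gives way in none, and the call is too close in 11; the pairs counted for the class include this pair. If a further pair from the class is to be judged, the difference in electronic energy serves as the estimate in free energy, to within 0.8 kcal/mol eight times out of ten; the ranking is kept in 81 of 92 ranked pairs; one reaction energy alone shifts by 17.9 kcal/mol in the median, at least double the 0.4 kcal/mol of a difference; the 0.8 kcal/mol reflects how the differences scatter, not how accurate the harmonic treatment is. This pair's own difference changes by 0.2 kcal/mol between the two settings, within the rule's 0.8 kcal/mol; no ranking can be given in electronic energy; in free energy the nitro member is the lower.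

How often such an estimate holds was counted on some computed cases of the class; for further cases it may hold less often.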